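`c1ccc(-c2ccc(OC[C:1](c3nccs3)=[O:2])cc2)cc1.[RuH2:5]<-1<-2(<-[C-]#[O+])<-[P](CC[NH:6]1CC[P]2(C(C)C)C(C)C)(C(C)C)C(C)C`

Start with what carries over: the biphenyl ether, the thiazole ring and the other hydride on Ru5 all come through this step unchanged. Here is the step as written: `c1ccc(-c2ccc(OC[C:1](c3nccs3)=[O:2])cc2)cc1.[RuH2:5]<-1<-2(<-[C-]#[O+])<-[P](CC[NH:6]1CC[P]2(C(C)C)C(C)C)(C(C)C)C(C)C>>c1ccc(-c2ccc(OC[C@H:1](c3nccs3)[O-:2])cc2)cc1.[RuH+:5]<-1<-2(<-[P](CC[NH:6]2CC[P]1(C(C)C)C(C)C)(C(C)C)C(C)C)<-[C-]#[O+]`. The drawing shows a hydride transfer from ruthenium to a carbonyl carbon, which gives an ion pair. As drawn, C1-H5 forms while Ru5-H5 breaks. In the ketone, C1 carries the thiazole ring and the methylene of the ether, and O2 is its oxygen. The origin of both energies and geometries is a neural network potential, OrbMol v2. Now the metal. In the starting complex Ru5 carries carbon monoxide and an amine pincer with two diisopropylphosphino arms. Besides H5, Ru5 carries a further hydride, and the amine nitrogen N6 carries H6. At the start the two molecules lie together as a single complex.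

The forecaster saw the structures, the type of step, the method and a remark on the start, and no number. The forecaster judged that the opposed hydrides on Ru5 weakened each other's bonds, leaving H5 loosely held and strongly hydridic, while the amine and the electron-rich phosphine arms kept the metal a strong donor despite the carbon monoxide. It reasoned that C1 was a very good acceptor, with the electron-poor thiazole ring and the aryloxy-bearing methylene both withdrawing electron density and the thiazole nitrogen helping to spread the growing negative charge. It expected N6-H6 to hydrogen-bond to O2 as charge built, and it judged that the outer-sphere approach avoided the worst of the isopropyl groups, and from these points it settled on a low barrier. The forecaster took charge separation in the gas phase as the main penalty, but it reasoned that tight ion contact, H6 holding the alkoxide and the loss of the opposed-hydride arrangement would leave the end only slightly above the start. With a strong donor, a strong acceptor and a step near thermoneutral, it placed the saddle point early to central, with C1-H5 still long and Ru5-H5 stretched only modestly.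

Now for what the calculation found, starting with the hydride in flight. At the transition state C1-H5 measures 1.69 Å. The guess for C1-H5 at the transition state, 1.60 Å, came out 0.09 Å too short. Ru5-H5 measures 1.76 Å at the transition state. For Ru5-H5 in the transition structure the forecast stood at 1.83 Å, 0.07 Å too long. The angle Ru5-H5-C1 is 142° at the saddle. Then the amine side. O2···H6 is 2.15 Å at the transition state, and at the transition state N6-H6 stands at 1.02 Å. The angle N6-H6-O2 measures 143° at the saddle point. O2-C1 comes to 1.24 Å at the saddle. At the saddle point Ru5-N6 reads 2.18 Å. At the end H5 still bridges to Ru5, though no bond is drawn. At the end H6 is still on N6 and holds O2, and the two ions lie together as a pair. Bond lengths at the start and the end are left out, as too few were checked.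

Last, the energies. OrbMol v2 aims to copy ωB97M-V/def2-TZVPD; a small network trained at this level on similar steps corrected the electronic energies. Zero-point energy is left out of the electronic energies, and a hydrogen moves in this step. The zero is the first minimum, in gas-phase electronic energy. Going forward, the step faces a 3.3 kcal/mol barrier. One arrangement and conformer of the partners was followed, and a lower one is not ruled out. For the barrier the forecast stood at 7.0 kcal/mol, 3.7 kcal/mol too high. The step ends 4.2 kcal/mol below its start. The guess for the end minus the start, 3.0 kcal/mol, ended up 7.2 kcal/mol too high.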